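`FC(F)[C:5]#[N+:1][S-:8].CC[CH:7]=[C:4](C)C>>CC[C@@H:7]1[S:8][N:1]=[C:5](C(F)F)[C:4]1(C)C`

`FC(F)[C:5]#[N+:1][S-:8].C[C:4](C)=[CH:7]C=O>>C[C:4]1(C)[C:5](C(F)F)=[N:1][S:8][C@H:7]1C=O`

Taken from left to right as drawn, the one reaction is a 1,3-dipolar cycloaddition of a nitrile sulfide to an alkene and so is the other.

One change between the two: the group on C7 is an ethyl group in the ethyl member and a formyl group in the formyl member. On the left-hand side of each member stand two molecules. One is the nitrile sulfide, with a difluoromethyl group on C5, the plus charge on N1 and the minus charge on S8. The other is the alkene, with its C4-C7 double bond, two methyl groups on C4, and on C7 one hydrogen plus the varied group. On the right-hand side stands one molecule, with a five-membered ring of three carbons, one nitrogen and one sulfur. For both members, two bonds form: C5-C4 and S8-C7. They close the ring, which runs C4, C5, N1, S8, C7. C4-C7 drops to a single bond. C5-N1 is drawn triple on the left and double on the right, and N1 and S8 carry no formal charge on the right. No connection between labelled atoms is gone outright. The varied group sits directly on C7, an atom whose bonds change: on the left on an alkene carbon, on the right on the ring carbon bonded to S8 and C4.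

A reaction energy is, for both members, the difference between the separate, relaxed molecules of the two sides, left-hand side subtracted from right-hand side; reactants and products keep the structures optimised at B3LYP-D3(BJ)/def2-SVP, at whichever level their energy is computed; a difference of 1.0 kcal/mol or less is too close to call; above that, the lower reaction energy is the more negative or less positive one; neither the kind of energy nor the medium changes: each number is an electronic reaction energy in the gas phase.

The ethyl member has a reaction energy of -53.4 kcal/mol at B3LYP-D3(BJ)/def2-SVP, the formyl member one of -46.3 kcal/mol; the two differ by 7.1 kcal/mol, with the ethyl member the lower.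

At B3LYP-D3(BJ)/def2-TZVP the reaction energy of the ethyl member is -47.4 kcal/mol and that of the formyl member -42.7 kcal/mol; the two differ by 4.7 kcal/mol, with the ethyl member the lower.

The difference, the formyl member's reaction energy less the ethyl member's, is itself a reaction energy: that of a formal exchange, the formyl member's reaction run forwards and the ethyl member's run backwards.

The ethyl member's reaction energy shifts by +6.0 kcal/mol between B3LYP-D3(BJ)/def2-SVP and B3LYP-D3(BJ)/def2-TZVP; the formyl member's shifts by +3.6 kcal/mol: the difference goes from +7.1 kcal/mol to +4.7 kcal/mol, a change of 2.4 kcal/mol.

For 1,131 pairs from 621 reactions of the class, the median shift of a reaction energy is 3.6 kcal/mol in size, the median change of a difference 0.5 kcal/mol; eight in ten differences change by 1.1 kcal/mol or less; ranking is possible at B3LYP-D3(BJ)/def2-SVP for 879 pairs: at B3LYP-D3(BJ)/def2-TZVP the ranking comes out the same in 820, opposite in none, too close to call in 59; this pair was itself counted.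

For one more pair from the class, take the difference at B3LYP-D3(BJ)/def2-TZVP to be its value at B3LYP-D3(BJ)/def2-SVP: within 1.1 kcal/mol of that value eight times out of ten; in 820 of the 879 ranked pairs the lower member stays the same; for a single reaction energy the median shift is 3.6 kcal/mol, two times the difference's 0.5 kcal/mol or more; the 1.1 kcal/mol reflects how the differences scatter, not how accurate either level is.

This pair: a change of 2.4 kcal/mol in the difference, outside the 1.1 kcal/mol that covers eight pairs in ten; at B3LYP-D3(BJ)/def2-SVP as at B3LYP-D3(BJ)/def2-TZVP, the lower reaction energy belongs to the ethyl member.

How often such an estimate holds was counted on some computed cases of the class; for further cases it may hold less often.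

On the same geometries the more reliable ωB97M-V/def2-TZVP gives reaction energies of -60.9 kcal/mol for the ethyl member and -56.6 kcal/mol for the formyl member.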